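Look with me at the starting material, `C/[C:9](C[O:8][CH:6]=O)=[N:1]/N`. You see a hydrazone: C9 is doubly bonded to N1, and N1 carries an amino nitrogen. C9 also carries a methyl group and a methylene group, and that methylene is bonded to O8. O8 in turn holds the formyl carbon C6, so this end of the molecule is a formate ester.

Now the product, `C[C@@:9]1([N:1](N)[CH:6]=O)C[O:8]1`. What has happened to the formyl group? It has moved. C6 is now attached to N1, so C6-N1 forms, and C6-O8 breaks. Where does the freed O8 go? It is bonded to C9 in the product, so C9-O8 forms. O8, the methylene carbon and C9 then make a three-membered ring, an epoxide as drawn. C9-N1 drops to a single bond. Two bonds form and one breaks, within one molecule.

Which atoms have to meet at the saddle point? N1, C9, O8 and C6, and these reacting atoms form a ring of four atoms at the transition state.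

How high is the climb through such a ring? A word on conventions before the energies: what follows is electronic energy at ωB97M-V/def2-TZVP on geometries from B3LYP-D3(BJ)/def2-SVP in the gas phase wherever nothing else is named, with each barrier counted from the minimum at the reactant end of the path. For this formyl shift the calculation finds a barrier of 71.0 kcal/mol in electronic energy above the minimum at the reactant end of the path at ωB97M-V/def2-TZVP//B3LYP-D3(BJ)/def2-SVP in the gas phase. And where does the path end? The product side comes out with a reaction energy of 16.0 kcal/mol in electronic energy between the minima at the two ends of the path at ωB97M-V/def2-TZVP//B3LYP-D3(BJ)/def2-SVP in the gas phase.

Now step back. What could you have said about this barrier from related reactions alone? For that you need to know what counts as related.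

The class is defined by the bonds that form, break and change their bond order (C6-N1 and C9-O8 form, C6-O8 breaks, and C9-N1 changes its bond order), by one reactant molecule and by the RGD1 data set, computed anew at B3LYP-D3(BJ)/def2-SVP; nothing else is shared by rule. The numbers of the class are counted over 47 of the reactions of this class from the RGD1 data set that we have computed anew, each with a path of our own that joins its two ends.

Where does this set sit in energy? Its anchor is a median barrier of the class of 63.2 kcal/mol in electronic energy above the minimum at the reactant end of the path. Toward the upper end you meet a 90th-percentile barrier of the class of 82.3 kcal/mol.

What does the card then say for our hydrazone? Here, the class card's estimate of 62.8 kcal/mol for the barrier in electronic energy above the minimum at the reactant end of the path at ωB97M-V/def2-TZVP//B3LYP-D3(BJ)/def2-SVP in the gas phase, made without this reaction, came out 8.2 kcal/mol too low. How good is such an estimate across the set? The count gives a mean absolute error of 12.3 kcal/mol for the card's own estimate of the barrier in electronic energy (the median of the other members), each member left out in turn.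

The geometry comes next, bond by bond. For the class you find a median C6-N1 length of 2.21 Å at the transition states of the class and a median C9-O8 length of 1.72 Å. How did the card do for the new carbon-nitrogen bond? Here the class card's estimate of 2.21 Å for C6-N1 at the transition state, made without this reaction, came out 0.42 Å too long. For the closing epoxide bond, the class card's estimate of 1.71 Å for C9-O8 at the transition state, made without this reaction, came out 0.21 Å too short. For the ester bond that opens, the class card's estimate of 2.18 Å for C6-O8 at the transition state, made without this reaction, came out 0.42 Å too long. The optimised saddle point itself has 1.79 Å for C6-N1 and 1.92 Å for C9-O8 and 1.76 Å for C6-O8 at the transition state. Which of the two bonds at O8 is the longer there? You can read that C9-O8 at the transition state, 1.92 Å, is longer than C6-O8, 1.76 Å.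

Length is one thing, progress another, and for progress you need bond orders: the bond orders are of Wiberg's kind, in the IAO basis, at B3LYP-D3(BJ)/def2-SVP. Which of the two bonds at O8 has come further? By that yardstick, at the transition state, C6-O8 is further along than C9-O8. And where along the path does the saddle point lie? On the same count, this is a central transition state.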